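Let us take today's case from the drawings alone. The diene `COC1=CC=CC1` is a ring of five carbon atoms, and with labels it reads `CO[C:4]1=[CH:3][CH:5]=[CH:2]C1`. What sits on the reacting atoms? C4 carries a methoxy group. C3, C5 and C2 carry hydrogen only. C4 and C2 are both joined to the ring's one methylene carbon. The other molecule, `O=C[C:6](F)=[CH2:9]`, has C6 with a fluorine atom and a formyl group on it, and C9 as a plain methylene end.

Now read the product, `CO[C@:4]12C[C@H:2]([CH:5]=[CH:3]1)[CH2:9][C@:6]2(F)C=O`. Which bonds must be new? C4-C6 forms and C2-C9 forms. Within the diene, C4-C3 drops to a single bond, C5-C2 drops to a single bond, and C3-C5 rises to a double bond. C6-C9 drops to a single bond as well. You see where the substituents end up: the methoxy carbon C4 is bonded directly to C6, the carbon with fluorine and the formyl group.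

What shape does the saddle point have? In the optimised transition state the reacting atoms form a ring of six atoms, the arrangement is endo, and the formyl alkene is s-cis.

Before any energy, you need the convention: the level is B3LYP-D3(BJ)/def2-SVP in the gas phase and the energies are given in electronic energy, unless something else is named; a barrier is counted from the separated molecules. The saddle point and the minima on both sides were optimised at that level only, and every other level is a single point on those structures.

Here are the questions you have to put to any barrier you read. How far does the number differ when the same structures are evaluated at the other levels? In which direction?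

Take the shift before the barriers. For the same functional with the other basis set, going from B3LYP-D3(BJ)/def2-SVP to B3LYP-D3(BJ)/def2-TZVP//B3LYP-D3(BJ)/def2-SVP, in electronic energy in the gas phase, raises the barrier, counted from the separated molecules, by 3.6 kcal/mol.

And the barriers themselves, level by level? Here the calculation finds that, keeping the structures of the saddle point and of the minima on both sides as B3LYP-D3(BJ)/def2-SVP gave them, the barrier in electronic energy above the separated molecules in the gas phase is 3.5 kcal/mol at B3LYP-D3(BJ)/def2-SVP, 7.1 kcal/mol at B3LYP-D3(BJ)/def2-TZVP and 4.5 kcal/mol at PBE0-D3(BJ)/def2-TZVP.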